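Let us start at the board with the two partners as drawn. On the left stands `CC[C:3]#[N+:1][N-:5]C`, with an ethyl group on C3, a methyl group on N5, and N1 between them. On the right stands `c1csc([C:6]#[CH:8])c1`, with a 2-thienyl ring on C6 and a hydrogen on C8. The other member keeps that left-hand partner and brings `OC[C:6]#[CH:8]`, with a hydroxymethyl group on C6. We write the thienyl reaction out in full: `CC[C:3]#[N+:1][N-:5]C.c1csc([C:6]#[CH:8])c1>>CC[c:3]1[n:1][n:5](C)[c:6](-c2cccs2)[cH:8]1`. Two bonds form, C3-C8 and N5-C6, and the product ring holds five atoms. The one change sits directly on C6, an atom that gains a bond in this step. Everything else on the board stays as it is.

What should a group on C6 do? One would expect the 2-thienyl ring to conjugate with the triple bond and to narrow the frontier orbital gap of that partner. The forecaster reasoned that the ring should also share whatever partial charge or radical character would build on C6 at the saddle point. The forecaster judged that the hydroxymethyl group would behave as a plain alkyl substituent and would neither conjugate with the triple bond nor polarize it. It concluded that the 2-thienyl member should have the lower barrier, and it guessed a definite size for the gap.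

The setting, unless another is named: electronic energy, ωB97M-V/def2-TZVP//B3LYP-D3(BJ)/def2-SVP, the gas phase, with a barrier measured from the separated molecules. The blind forecast that the 2-thienyl member would have the lower barrier does not hold: the barrier in electronic energy above the separated molecules at ωB97M-V/def2-TZVP//B3LYP-D3(BJ)/def2-SVP in the gas phase for the 2-thienyl member, 5.7 kcal/mol, is higher than that for the hydroxymethyl member, 2.5 kcal/mol. As for the size of the gap, the blind forecast of 2.5 kcal/mol for the gap by which the 2-thienyl member would lie below the other, both barriers taken in electronic energy above the separated molecules at ωB97M-V/def2-TZVP//B3LYP-D3(BJ)/def2-SVP in the gas phase, came out 5.7 kcal/mol too large. Across the pair, the barrier in electronic energy above the separated molecules at ωB97M-V/def2-TZVP//B3LYP-D3(BJ)/def2-SVP in the gas phase of the 2-thienyl member lies 3.2 kcal/mol above that of the hydroxymethyl member.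

Now we look at each saddle point, with the two structures side by side. By bond order is meant the Wiberg bond order in the IAO basis, by charge the IAO charge, at B3LYP-D3(BJ)/def2-SVP. The transition state is early in both members. The group sits on C6, and the bond to ask about next is N5-C6. Then comes C3-C8, at the other end of the triple bond. We take those two bonds and the carbons C6 and C8 in one line: the two members are about the same in the share of its change in bond order that C3-C8 has made, the share of its change in bond order that N5-C6 has made, the charge on C8 and the charge on C6, all at the transition state.

Now the two termini of the other partner, C3 and N5. At C3, the charge on C3 at the transition state of the 2-thienyl member, 0.02 e, is more negative than that at the transition state of the hydroxymethyl member, 0.06 e. At N5 the calculation has a charge of -0.25 e on N5 at the transition state of the hydroxymethyl member, and beside it stands a charge of -0.23 e on N5 at the transition state of the 2-thienyl member.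

We leave these charges on the board and go to where the step ends. Both paths end in a five-membered ring with the ethyl group on C3, the methyl group on N5 and the varied group on C6: `CCc1cc(-c2cccs2)n(C)n1` and `CCc1cc(CO)n(C)n1`. The reaction energy in electronic energy between the separate, relaxed molecules of the two sides at ωB97M-V/def2-TZVP//B3LYP-D3(BJ)/def2-SVP in the gas phase for the hydroxymethyl member, -115.4 kcal/mol, is lower than that for the 2-thienyl member, -113.0 kcal/mol. A final pair of barriers goes on the board: the barrier in electronic energy above the separated molecules at B3LYP-D3(BJ)/def2-SVP in the gas phase for the hydroxymethyl member, -3.3 kcal/mol, is lower than that for the 2-thienyl member, 1.8 kcal/mol.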